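On seeing `CO[B:9](OC)[CH2:6]/[CH:2]=[CH:8]/C(C)C>>CO[B:9](OC)[C@@H:8](C(C)C)[CH:2]=[CH2:6]`, the forecaster thought of a single intramolecular migration of the boron group from C6 to C8. The step drawn here, read from left to right, is a 1,3-borotropic shift of an allylboron compound. The drawing can be read before anything is assumed. In the reactant, B9 carries two methoxy groups and is bonded to C6, and a double bond joins C2 to C8, which bears the isopropyl group. In the product, B9 is bonded to C8, and C6 has become a methylene end. B9-C8 forms and B9-C6 breaks. C2-C8 drops to a single bond, and C6-C2 rises to a double bond.

What would a forecaster have to settle from this alone? There are three things: the height of the barrier, the two boron-carbon distances at the saddle point, and the look of the transition state. The forecaster pictured boron bridging C6 and C8 with its empty p orbital interacting with the pi system. The forecaster reasoned that the oxygen lone pairs would donate into that empty orbital and leave boron a weaker Lewis acid. It thought that this would weaken the stabilising contact in the bridged structure and push the barrier above that of a boron bearing alkyl groups. The forecaster assumed that boron would stand roughly equidistant from C6 and C8. It expected the distance to C6 to be somewhat the greater of the two. The forecaster judged the transition state to be central.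

Each of these claims can now be tested, and geometry comes first. Where does the old bond start? The calculation starts from a B9-C6 distance of 1.59 Å at the reactant end of the path. The saddle point has a B9-C6 distance of 1.86 Å at the transition state. The forecast of 2.20 Å for B9-C6 turned out 0.34 Å too long.

The new bond needs the same two ends. Its finished form has a B9-C8 distance of 1.59 Å at the product end of the path, and the optimised saddle point shows a B9-C8 distance of 1.84 Å at the transition state. On this distance, the forecast of 2.15 Å for B9-C8 turned out 0.31 Å too long.

Distances still leave a question open: how much bonding remains at the saddle point? A definition has to come before any answer. The bond orders are of Wiberg's kind, in the IAO basis and the charges are IAO charges, at B3LYP-D3(BJ)/def2-SVP. Around boron, the computed structure has B9-C8 with a bond order of 0.54 at the transition state and B9-C6 with a bond order of 0.52. Along the carbon chain, it has C6-C2 with a bond order of 1.29 and C2-C8 with a bond order of 1.27. How far has each boron bond travelled between its two ends? B9-C8 stands at 58% of its change in bond order, and B9-C6 stands at 46% of its change in bond order. The two forming and breaking bonds have made 52% of their change in bond order on average. As for the look of the transition state, the blind forecast that the transition state would be central holds: the transition state is central. The path runs in one stage.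

Does charge shift along the way? The start carries 0.50 e on B9 at the reactant end of the path, -0.41 e on C6 and -0.14 e on C8. The saddle point carries 0.47 e on B9 at the transition state, -0.36 e on C6 and -0.19 e on C8.

That leaves the energy, and the first thing to settle is how it is counted. The setting, unless another is named: electronic energy with zero-point energy, PBE0-D3(BJ)/def2-TZVP//B3LYP-D3(BJ)/def2-SVP, the gas phase, with a barrier measured from the minimum at the reactant end of the path. Between the two ends of the step, the calculation has a reaction energy that comes to 2.1 kcal/mol between the minima at the two ends of the path, in electronic energy with zero-point energy at PBE0-D3(BJ)/def2-TZVP//B3LYP-D3(BJ)/def2-SVP in the gas phase. And how high is the pass between them? The climb comes out as a barrier that comes to 35.3 kcal/mol above the minimum at the reactant end of the path, in electronic energy with zero-point energy at PBE0-D3(BJ)/def2-TZVP//B3LYP-D3(BJ)/def2-SVP in the gas phase. The blind forecast of 28.0 kcal/mol for the barrier in electronic energy with zero-point energy above the minimum at the reactant end of the path at PBE0-D3(BJ)/def2-TZVP//B3LYP-D3(BJ)/def2-SVP in the gas phase turned out 7.3 kcal/mol too low.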